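`N[C:7](N)=[C:9](N)N[CH:1]=O`

Two bonds have to be made, C7-H1 and C9-C1, and one has to go, C1-H1. The whole change is `N[C:7](N)=[C:9](N)N[CH:1]=O>>N[CH:7](N)[C@:9]1(N)N[C:1]1=O`. The starting material `N[C:7](N)=[C:9](N)N[CH:1]=O` carries a formyl group on nitrogen. C1 is its carbonyl carbon and H1 is the hydrogen attached to it. That nitrogen is attached to C9, and C9 is drawn with a double bond to C7, which bears two amino groups. C9 has one further amino group of its own.

In the product `N[CH:7](N)[C@:9]1(N)N[C:1]1=O` the carbonyl carbon C1 is bonded to C9, so a three-membered ring of C1, C9 and the nitrogen between them has closed. The former H1 now stands on C7, and C9-C7 drops to a single bond. C9 has become a stereocentre with four different neighbours.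

The reacting atoms C1, C9, C7 and H1 make up a ring of four atoms at the transition state. The hydrogen has to leave one end of this ring and arrive at the carbon two positions along, while the carbonyl carbon attaches itself to the atom in between.

That leaves several things open. Do the ring closure and the hydrogen shift happen at once, or one after the other? Where on the way does the top of the hill lie? And how high is it?

Two conventions are needed for the walk from the reactant end to the product end. On the bonds, by bond order is meant the Wiberg bond order in the IAO basis. On the energetics, energies are given in electronic energy at B3LYP-D3(BJ)/def2-SVP in the gas phase, unless something else is named, and a barrier is counted from the minimum at the reactant end of the path.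

The place to start looking is the gap between the carbonyl carbon and C9, with an eye on where the formyl hydrogen still is: at 25% of the stretch of the path in which the bonds change the electronic energy at B3LYP-D3(BJ)/def2-SVP in the gas phase is 52.4 kcal/mol above the minimum at the reactant end of the path, with C7-H1 at 2.37 Å (bond order 0.00), C9-C1 at 1.87 Å (0.32), C1-H1 at 1.12 Å (0.89).

As for the sequence of ring closure and hydrogen arrival, along the path C9-C1 changes before C7-H1. The same question can be put for the bond that has to break, and along the path C1-H1 lags behind C9-C1. For the two bonds to the travelling hydrogen, along the path C1-H1 and C7-H1 change together.

Next comes the question of where the summit is. The calculation finds that the transition state comes at 77% of the stretch of the path in which the bonds change. Its character can be stated too: judged by how far the bond changes have come, the transition state is central.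

Now the height. The path's own level gives a barrier of 89.7 kcal/mol in electronic energy above the minimum at the reactant end of the path at B3LYP-D3(BJ)/def2-SVP in the gas phase. A single-point check on the same geometries returns a barrier of 90.4 kcal/mol in electronic energy above the minimum at the reactant end of the path at ωB97M-V/def2-TZVP//B3LYP-D3(BJ)/def2-SVP in the gas phase.

What remains is the far side of the hill. There the thing to watch is the hydrogen, namely which carbon holds it, and what the length of the new ring bond has become: at 98% of the stretch of the path in which the bonds change the electronic energy at B3LYP-D3(BJ)/def2-SVP in the gas phase is 67.3 kcal/mol above the minimum at the reactant end of the path, with C7-H1 at 1.15 Å (bond order 0.84), C9-C1 at 1.48 Å (0.88), C1-H1 at 1.88 Å (0.05).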